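In `CS(=O)(=O)[N:7]=[N+:6]=[N-:1].CC(C)[C:9]#[CH:5]>>CC(C)[c:9]1[n:7](S(C)(=O)=O)[n:6][n:1][cH:5]1`, two bonds have to form, N7-C9 and N1-C5, and the drawing shows nothing broken outright. C9-C5 is a triple bond on the left, and on the right it stands in a ring of five atoms with N7, N6 and N1. N6 sits between N7 and N1 and takes on no new partner. The step drawn here, read from left to right, is a 1,3-dipolar cycloaddition of an azide to an alkyne. Partner A is `CS(=O)(=O)[N:7]=[N+:6]=[N-:1]`, which bears N1, N6 and N7, and partner B is `[CH:5]#[C:9]C(C)C`, which bears C5 and C9. Partner A carries a sulfonyl group on N7, the atom that is to bond to C9. Partner B carries an isopropyl group on C9, and C5 bears a hydrogen.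

What are the lengths of the two new bonds at the transition state? The optimised saddle point has lengths of 2.30 Å for N7-C9 and 2.10 Å for N1-C5 at the transition state. The finished ring has N7-C9 at 1.37 Å at the product end of the path and N1-C5 at 1.37 Å. How many stages does the path have? The path runs in one stage. Charges are IAO charges and bond orders are Wiberg bond orders in the IAO basis, at B3LYP-D3(BJ)/def2-SVP. How far has each new bond come? The bond order of N7-C9 at the transition state, 0.21, is smaller than that of N1-C5, 0.34. N7-C9 has covered 18% of the way to its product bond order at the transition state, and N1-C5 has covered 25% of the way to its product bond order. The two forming bonds have made 21% of their change in bond order on average, and this is an early transition state. Within the partners, the saddle point carries an N7-N6 bond order of 1.39 at the transition state, an N6-N1 bond order of 2.14 and a C9-C5 bond order of 2.52.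

Which partner gives electrons on the way there? Partner B has given up 0.12 e of charge at the transition state, and partner A has taken up 0.12 e of charge at the transition state. Seen through the frontier orbitals, the gap from the HOMO of partner A to the LUMO of partner B at B3LYP-D3(BJ)/def2-SVP, 9.3 eV, is larger than the gap from the HOMO of partner B to the LUMO of partner A at B3LYP-D3(BJ)/def2-SVP, 5.2 eV.

Each partner must also bend away from its relaxed shape to reach the saddle point, and that bending has a price. What does it come to for each, and how high is the climb overall? Unless the sentence names something else, read every energy as electronic energy at ωB97M-V/def2-TZVP on geometries from B3LYP-D3(BJ)/def2-SVP in the gas phase and every barrier as measured from the separated molecules. For the bending, the electronic distortion energy of partner B at B3LYP-D3(BJ)/def2-SVP in the gas phase, 7.4 kcal/mol, is smaller than that of partner A, 22.6 kcal/mol. With the attraction between the bent partners included, the 22.6 kcal/mol of electronic energy to distort partner A, the 7.4 kcal/mol of electronic energy to distort partner B and the electronic interaction energy of -19.3 kcal/mol between them add up to the barrier of 10.7 kcal/mol in electronic energy above the separated molecules at B3LYP-D3(BJ)/def2-SVP in the gas phase. The calculation at the energy level of the convention stated above gives a 17.6 kcal/mol barrier in electronic energy above the separated molecules at ωB97M-V/def2-TZVP//B3LYP-D3(BJ)/def2-SVP in the gas phase. The step ends with a reaction energy that comes to -66.3 kcal/mol in electronic energy between the separate, relaxed molecules of the two sides at ωB97M-V/def2-TZVP//B3LYP-D3(BJ)/def2-SVP in the gas phase.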